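A: The piperidine ring at the end of the side chain and the phenyl groups on both phosphorus atoms stay the same on both sides of this step. `C[C:5](CN1CCCCC1)=[O:3].[RuH2:4]<-1<-2(<-[C-]#[O+])<-[P](c3ccccc3)(c3ccccc3)CC[NH:1]2CC[P]1(c1ccccc1)c1ccccc1>>C[C@@H:5](CN1CCCCC1)[O-:3].[RuH+:4]<-1<-2(<-[C-]#[O+])<-[NH:1](CC[P]1(c1ccccc1)c1ccccc1)CC[P]2(c1ccccc1)c1ccccc1`

B: The ligands on Ru4 at the start include carbon monoxide and an amine pincer with two diphenylphosphino arms. Ru4 also carries H4, and N1 carries H1.

A: Read the other partner for me.

B: It is a ketone. C5 is the carbonyl carbon, doubly bonded to O3, and it bears a methyl group and a methylene that links it to the piperidine nitrogen.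

A: Both geometries and energies come from the neural network potential OrbMol v2. What kind of step do we have here?

B: What happens here is a hydride transfer from ruthenium to a carbonyl carbon, which gives an ion pair.

A: Which atoms change partners?

B: By the drawing, C5-H4 forms, and Ru4-H4 breaks. In the second drawing C5 bears the former H4, O3, the methyl group and the side chain, and it has a defined hand. O3 carries the negative charge, ruthenium carries the positive charge, and H1 stays on N1.

A: The drawing leaves some things open. Do the two partners start apart? Does O3 find H1 on the way? Does H4 leave the metal entirely at the end?

B: Take them in order along the step. The two drawn molecules form a single complex at the start. No bond lengths are given for the start and the end, as too few were checked.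

A: What does the shape look like at the top of the barrier?

B: At the top of the barrier C5-H4 reads 1.58 Å, and at the top of the barrier Ru4-H4 stands at 1.77 Å. The angle Ru4-H4-C5 is 139° at the top of the barrier. O3-C5 is 1.26 Å at the top of the barrier, and Ru4-N1 stands at 2.18 Å at the top of the barrier. O3···H1 is 1.90 Å at the top of the barrier, and N1-H1 is 1.03 Å at the top of the barrier. The angle N1-H1-O3 measures 148° at the top of the barrier.

A: And in the final form?

B: The step ends at an ion pair, in which O3 is held by H1 on N1. The drawing omits it, but at the end H4 is still held by Ru4 as well.

A: Now the energies. How were they obtained?

B: OrbMol v2 approximates ωB97M-V/def2-TZVPD, and a small network trained at that level on similar steps corrected the electronic energies.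

A: Where does the scale begin?

B: Barriers are counted from the starting form, as gas-phase electronic energy. The step has to climb an 11.5 kcal/mol barrier. Only one starting conformer and arrangement of the partners was followed. The step ends 9.3 kcal/mol above its start, which leaves 2.2 kcal/mol for the reverse step.

A: How firmly can we hold those figures?

B: In one direction, forward or back, the barrier is near the error of the method. Zero-point energy is left out of the electronic energies, while a hydrogen moves in this step.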